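State how the bonds change and how high the barrier is in the step `C[CH3:1].[H]/N=[C:7](\C)[OH:2]>>[H]/N=[C:7](\C)[CH2:1]C.[OH2:2]`.

C1 is a carbon of ethane, bonded to a methyl group and to hydrogens, H1 among them. C7 carries a methyl group, the hydroxyl oxygen O2 and a doubly bonded nitrogen with its own hydrogen. Two bonds form, C7-C1 and O2-H1, and two break, C1-H1 and C7-O2. So the product side holds water, made with O2 and H1, and an imine whose C7 now bears an ethyl group. The reacting atoms form a ring of four atoms at the transition state.

The forecaster reasoned that a strong alkane carbon-hydrogen bond and a tight four-center geometry with no activating group would give a very high barrier. The forecaster judged the exchange roughly balanced in energy, so the transition state should sit near the middle of the path. The forecaster expected the light H1 to shift toward O2 before C7-O2 stretched. Water would then depart in a distinct phase after the barrier, and the path would run in two stages.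

For the calculation, the level is B3LYP-D3(BJ)/def2-SVP in the gas phase and the energies are given in electronic energy, unless something else is named; a barrier is counted from the complex of the two partners. Throughout, by bond order is meant the Wiberg bond order in the IAO basis, by charge the IAO charge.

The atoms to watch are C1 and H1: at 1% of the stretch of the path in which the bonds change the electronic energy at B3LYP-D3(BJ)/def2-SVP in the gas phase is 22.2 kcal/mol above the complex of the two partners, with C7-C1 at 2.52 Å (bond order 0.02), O2-H1 at 1.76 Å (0.03), C1-H1 at 1.08 Å (0.90), C7-O2 at 1.44 Å (0.97).

Where does the transition state lie? The transition state comes at 57% of the stretch of the path in which the bonds change. The atom to look at there is H1: at 57% of the stretch of the path in which the bonds change the electronic energy at B3LYP-D3(BJ)/def2-SVP in the gas phase is 89.9 kcal/mol above the complex of the two partners, with C7-C1 at 2.10 Å (bond order 0.37), O2-H1 at 1.20 Å (0.42), C1-H1 at 1.41 Å (0.34), C7-O2 at 1.81 Å (0.47). The blind forecast that the transition state would be central holds: the four forming and breaking bonds have made 53% of their change in bond order at the transition state, on average: by that measure (under 40% early, over 60% late) it is central; where it lies on the way, in per cent of the stretch, is another measure.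

Do the bonds change together or one after the other? Along the path C7-O2 and O2-H1 change together. On C1-H1 and C7-O2, C1-H1 reaches half of its change at 53% of the stretch of the path in which the bonds change and C7-O2 reaches half of its change at 53% of that stretch. The blind forecast that C1-H1 would change before C7-O2 along the path stays open: the calculation does not settle it. Concerning the shape of the path, the forecast that the path would run in two stages does not hold: the path has a single stage.

How high is the barrier? The calculation gives a 93.0 kcal/mol barrier in electronic energy above the complex of the two partners at ωB97M-V/def2-TZVP//B3LYP-D3(BJ)/def2-SVP in the gas phase. The path itself has an 89.9 kcal/mol barrier in electronic energy above the complex of the two partners at B3LYP-D3(BJ)/def2-SVP in the gas phase. The blind forecast of 95.0 kcal/mol for the barrier in electronic energy above the complex of the two partners at B3LYP-D3(BJ)/def2-SVP in the gas phase lies 5.1 kcal/mol over the calculated value.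

The point at 57% of the stretch of the path in which the bonds change is not the path's end: its energy stands 94.7 kcal/mol above the minimum at the product end of the path. The step has a reaction energy in electronic energy between the minima at the two ends of the path at B3LYP-D3(BJ)/def2-SVP in the gas phase that comes to -4.8 kcal/mol.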